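At the reactant end of the path sits one molecule, `COC(=O)c1ccc([C:3]2=[CH:7][C:8](=[O:4])[C:1](=[O:2])[N:10]2C)cc1`. Its core is a five-membered ring holding one nitrogen. Going round, the ring runs N10, C3, C7, C8, C1 and back to N10. N10 carries a methyl group. C3 carries a benzene ring with a methyl ester at the para position, and C3 is double-bonded to C7, which holds the one hydrogen on the ring. C8 and C1 are bonded to each other and both are carbonyl carbons: C8 bears O4 and C1 bears O2. C1 is also the carbon bonded to N10.

Now the whole change as drawn: `COC(=O)c1ccc([C:3]2=[CH:7][C:8](=[O:4])[C:1](=[O:2])[N:10]2C)cc1>>COC(=O)c1ccc(/[C:3]([CH:7]=[C:8]=[O:4])=[N:10]\C)cc1.[C-:1]#[O+:2]`.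

The step drawn here, read from left to right, is a loss of carbon monoxide from a pyrrole-2,3-dione to an imidoylketene.

Two bonds break, N10-C1 and C1-C8, and both belong to C1. That takes C1 out of the ring along with O2, as carbon monoxide, `[C-]#[O+]`. What stays behind is the open chain `C/[N:10]=[C:3](/[CH:7]=[C:8]=[O:4])c1ccc(C(=O)OC)cc1`. In that chain N10-C3 rises to a double bond, C7-C3 drops to a single bond and C8-C7 rises to a double bond, while in the carbon monoxide C1-O2 rises to a triple bond. The methyl group stays on N10, and the ester group and its benzene ring stay on C3. What a chemist wants to know here is plain: what it costs to take one neutral molecule out of this ring, and where the structure stands once that cost is paid.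

What follows is electronic energy at B3LYP-D3(BJ)/def2-SVP in the gas phase wherever nothing else is named, with each barrier counted from the minimum at the reactant end of the path. The bond orders are of Wiberg's kind, in the IAO basis.

Watch C1 and the two bonds that hold it: at 2% of the stretch of the path in which the bonds change the electronic energy at B3LYP-D3(BJ)/def2-SVP in the gas phase is 9.2 kcal/mol above the minimum at the reactant end of the path, with N10-C1 at 1.42 Å (bond order 1.07), C1-C8 at 1.72 Å (0.78).

Where on the path does the transition state lie? The transition state comes at 56% of the stretch of the path in which the bonds change. Judged by how far the bond changes have come, the transition state is late. The path has a single stage.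

How high is that transition state? The climb comes out as a barrier of 45.2 kcal/mol in electronic energy above the minimum at the reactant end of the path at B3LYP-D3(BJ)/def2-SVP in the gas phase. Beside it stands a barrier of 43.1 kcal/mol in electronic energy above the minimum at the reactant end of the path at ωB97M-V/def2-TZVP//B3LYP-D3(BJ)/def2-SVP in the gas phase.

Then look again at C1, with N10 and C8 as its two partners: at 76% of the stretch of the path in which the bonds change the electronic energy at B3LYP-D3(BJ)/def2-SVP in the gas phase is 43.7 kcal/mol above the minimum at the reactant end of the path, with N10-C1 at 2.29 Å (bond order 0.19), C1-C8 at 2.56 Å (0.09).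

At 76% of that stretch the path is not yet at its end: the energy there lies 5.9 kcal/mol above the minimum at the product end of the path. For the whole step the calculation finds a reaction energy of 37.8 kcal/mol in electronic energy between the minima at the two ends of the path at B3LYP-D3(BJ)/def2-SVP in the gas phase. This step's reaction energy is better taken from ωB97M-V/def2-TZVP, which on the same geometries gives +28.6 kcal/mol.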